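Which bonds does this step break or change, and between which labelled atoms? In `CN(C)[C@H]1C[C@H:2]2[CH:9]=[N:6][C@:1]1(C)[N:4]=[N:3]2>>CN(C)[C@H]1C[CH:2]=[CH:9][N:6]=[C:1]1C.[N:3]#[N:4]`, C1 carries a methyl group and is bonded to the ring carbon that bears the dimethylamino group, while C2 carries one hydrogen and is bonded to a methylene carbon. As drawn, from left to right, this step is a retro-Diels-Alder loss of dinitrogen from the bicyclic adduct of an azine and an alkene. On the left stands one molecule, in which C1 and C2 are linked by three bridges of two atoms each: N4 and N3, joined by a double bond; N6 and C9, joined by a double bond; and the methylene carbon with the carbon that bears the dimethylamino group. On the right stand two molecules. One is dinitrogen, built from N3 and N4. The other is a ring of six atoms, five carbons and one nitrogen. Two bonds break, C1-N4 and N3-C2. No new pair of atoms is joined. C1-N6 rises to a double bond, and C2-C9 rises to a double bond. C9-N6 drops to a single bond. N4-N3 rises to a triple bond. Electronic energies in the gas phase are used throughout; both levels are run on one set of geometries, from B3LYP-D3(BJ)/def2-SVP; a reaction energy is the difference between the separate, relaxed molecules of the two sides. From M06-2X/def2-TZVP to ωB97M-V/def2-TZVP this step's reaction energy goes from -37.1 kcal/mol to -34.9 kcal/mol; that is a shift of +2.2 kcal/mol. Over 538 counted steps of this class, the median shift is +2.1 kcal/mol and eight of ten fall between +1.8 kcal/mol and +2.5 kcal/mol; this step, one of those counted, lies inside that span. For a further step in this class, its reaction energy at M06-2X/def2-TZVP plus 2.1 kcal/mol stands for the one at ωB97M-V/def2-TZVP, allowing 0.4 kcal/mol, that span's farthest reach from its median; the margin tells how well the one level can stand in for the other in this class, not how accurate either is. Applied to this step, the rule turns -37.1 kcal/mol into -35.0 kcal/mol (plus 2.1 kcal/mol); the value computed at ωB97M-V/def2-TZVP is -34.9 kcal/mol, a gap of 0.1 kcal/mol, inside the margin.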